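What did the forecaster have in hand, and what was missing? It had the drawn reactant `C[C:2]1(C)OC(N)[C:3]1(O)[OH:7]`, the drawn product `CC(C)OC(N)C(=O)O`, the list of bonds that change, and the method to be used. It had no energy, no length and no bond order.

The drawings alone say this. The reactant is a ring of four atoms: C2 with its two methyl groups, the ring oxygen, the carbon that bears the amino group, and C3. C3 carries two hydroxyl groups, and one of them is O7 with its hydrogen H7. In the product the ring is open. C2-C3 breaks, O7-H7 breaks, C2-H7 forms, and C3-O7 rises to a double bond, so that C3 ends as the carbon of a carboxylic acid group and C2 as the central carbon of an isopropyl ether. The whole change, with labels, is `C[C:2]1(C)OC(N)[C:3]1(O)[OH:7]>>C[CH:2](C)OC(N)[C:3](O)=[O:7]`.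

How high should the barrier be? The forecaster reasoned that a hydrogen crossing between two atoms that are themselves moving apart would find poor orbital alignment, and that this alone would make the climb very costly. It expected two things to soften the cost: the opening of the small ring, and the pull of making a carbonyl group out of a carbon with two hydroxyl groups. It also expected the ring oxygen next to C2 and the two oxygens on C3 to steady the charges that would develop on the separating ends. The forecaster concluded that the barrier should lie below that of an unassisted shift of this kind while still being a demanding one.

Where should the hydrogen stand at the top? The forecaster thought the hydrogen transfer would trail the motion of the heavy atoms. It therefore expected H7 to be closer to O7 than to C2, with the new bond to carbon the longer of the two. The forecaster judged that the transition state would be central.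

The geometry has to be known before anything else. At the saddle point the reacting atoms C2, C3, O7 and H7 form a ring of four atoms, and the path runs in one stage. How long is the bond that H7 is leaving? The optimised path has O7-H7 measuring 0.97 Å at the reactant end of the path, and then O7-H7 measuring 1.25 Å at the transition state. On that distance, the forecast of 1.28 Å for O7-H7 came out 0.03 Å too long, which counts as a hit. What of the bond that H7 is making? The saddle point shows C2-H7 measuring 1.53 Å, against C2-H7 measuring 1.11 Å at the product end of the path. The blind forecast of 1.42 Å for C2-H7 at the transition state came out 0.11 Å too short, which counts as a hit. The ring bond is the third length to ask for: the calculation finds C2-C3 measuring 1.57 Å at the reactant end of the path and C2-C3 measuring 2.00 Å at the transition state.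

Lengths do not say how far a bond has changed, and for that a definition is needed: by bond order is meant the Wiberg bond order in the IAO basis, by charge the IAO charge, at B3LYP-D3(BJ)/def2-SVP. For the hydroxyl bond, O7-H7 stands at 62% of its change in bond order at the transition state. For the ring bond, C2-C3 stands at 58% of its change in bond order. For the new bond to carbon, C2-H7 stands at 25% of its change in bond order. Over the set, the three forming and breaking bonds have made 48% of their change in bond order on average. As to the position of the saddle point, the blind forecast that the transition state would be central holds: the saddle point is central.

That leaves the energies, and a convention must be fixed: what follows is electronic energy at ωB97M-V/def2-TZVP on geometries from B3LYP-D3(BJ)/def2-SVP in the gas phase wherever nothing else is named, with each barrier counted from the minimum at the reactant end of the path. Where does the path end? The ring opening comes with a reaction energy of -18.6 kcal/mol in electronic energy between the minima at the two ends of the path at ωB97M-V/def2-TZVP//B3LYP-D3(BJ)/def2-SVP in the gas phase. How high is the top, and does the answer depend on the functional? One check gives a 64.8 kcal/mol barrier in electronic energy above the minimum at the reactant end of the path at B3LYP-D3(BJ)/def2-SVP in the gas phase. A second gives a 68.5 kcal/mol barrier in electronic energy above the minimum at the reactant end of the path at M06-2X/def2-TZVP//B3LYP-D3(BJ)/def2-SVP in the gas phase. The reference value is a 68.1 kcal/mol barrier in electronic energy above the minimum at the reactant end of the path at ωB97M-V/def2-TZVP//B3LYP-D3(BJ)/def2-SVP in the gas phase. Set against it, the blind forecast of 48.0 kcal/mol for the barrier in electronic energy above the minimum at the reactant end of the path at ωB97M-V/def2-TZVP//B3LYP-D3(BJ)/def2-SVP in the gas phase came out 20.1 kcal/mol too low.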